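Look at the drawing with me: `C[C:3](CC(F)(F)F)=[O+:6][BH3-:7]>>C[C@@H:3](CC(F)(F)F)[O:6][BH2:7]`. What sits at the reacting atoms? On the left, C3 carries a methyl group and a methylene group bearing a trifluoromethyl group, and C3 is doubly bonded to O6. O6 bears a formal positive charge and is bonded to B7, which bears a formal negative charge and three hydrogens, H7 among them. As drawn, from left to right, this step is a hydride shift from boron to carbon in the Lewis adduct of a borane and a carbonyl compound. Which bonds change, then? You see H7 pass from B7 to C3: the H7-C3 bond forms, the B7-H7 bond breaks, and C3-O6 drops to a single bond. What do you find on the right? The formal charges on O6 and B7 are gone, B7 carries two hydrogens, and C3 is a stereocentre. Nothing was optimised in a solvent model: the gas-phase geometries are kept, and the energy in such a model is computed on them as they are; one level serves throughout, B3LYP-D3(BJ)/def2-SVP, and the energies are electronic; as its zero a barrier has the reactant at its lowest located minimum. This step's barrier stands at 19.0 kcal/mol in a conductor-like polarizable continuum model of acetonitrile and at 19.5 kcal/mol in the SMD (solvation model based on density) continuum model of acetonitrile, a shift of +0.5 kcal/mol with the change of model. Looking at all 257 counted steps of this class, this change of model moves the barrier by +0.6 kcal/mol in the median; +0.3 kcal/mol to +0.8 kcal/mol covers eight of ten steps; this step is one of the counted; it lies within that span. Should a further step of the class come up, the class's rule gives that step's barrier in the SMD model of acetonitrile as the one in the conductor-like model of acetonitrile plus 0.6 kcal/mol, in most cases within 0.3 kcal/mol, the span's greatest distance from the median; such a margin leaves each model's own error aside. Worked through for this step, 19.0 kcal/mol plus 0.6 kcal/mol equals 19.6 kcal/mol; computed in the SMD model of acetonitrile, the barrier is 19.5 kcal/mol; the gap, 0.1 kcal/mol, lies inside the margin; the barrier in the conductor-like model of acetonitrile, left as it is, lies 0.5 kcal/mol from the value computed in the SMD model of acetonitrile.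

How often such an estimate holds was counted on some computed cases of the class; for further cases it may hold less often.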